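`C[Si](C)(C)O[C:9]1=[CH:1][C:7](=O)[C@H:4]1C#N`

Which bonds have to be made and which broken among C7, C4, C1 and C9 in `C[Si](C)(C)O[C:9]1=[CH:1][C:7](=O)[C@H:4]1C#N>>C[Si](C)(C)O/[C:9]([CH:1]=[C:7]=O)=[CH:4]\C#N`?

As drawn, from left to right, this step is an electrocyclic ring opening of a cyclobutenone to a vinylketene.

On the left of the arrow stands a four-membered ring of C9, C1, C7 and C4, with a ketone at C7 and a carbon-carbon double bond between C9 and C1. On the right stands an open chain with no ring in it. Only one bond is drawn as broken: C7-C4 breaks, and that opens the ring. No new pair of atoms is joined; the other changes lie between atoms that are already bonded. C7-C1 rises to a double bond, and C7 then carries two double bonds, one to C1 and one to its oxygen, as the ketene end of the chain. C9-C4 rises to a double bond. C1-C9 drops to a single bond. C9 bears a trimethylsilyloxy group, joined through its oxygen. C4 bears a cyano group and one hydrogen; it is a stereocentre on the left and a doubly bonded carbon on the right. The new C9-C4 double bond is drawn with the oxygen on C9 and the cyano group on C4 on the same side.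

In this class one molecule becomes another; the level is B3LYP-D3(BJ)/def2-SVP in the gas phase, for geometries and harmonic frequencies too; each reaction energy is the difference between the minima at the two ends of the path: what the product side has, less what the reactant side has. This step's reaction energy: -3.9 kcal/mol in electronic energy, -5.1 kcal/mol with zero-point energy; the correction is -1.2 kcal/mol. Every vibration keeps some energy even at absolute zero, its zero-point energy; the number of molecules stays the same, so no free motion is traded for vibration: the correction comes from vibrations that have grown stiffer or softer. Over all 550 computed steps in which one molecule becomes another, whatever their class, none larger than 23 non-hydrogen atoms, the correction has a median of +0.3 kcal/mol, and four in five lie between -1.0 kcal/mol and +2.1 kcal/mol; a step of an unknown class can go by its electronic reaction energy alone, give or take 1.8 kcal/mol. Among 127 counted steps of this class the median correction is -0.9 kcal/mol; -1.3 kcal/mol to -0.5 kcal/mol holds four in five; this step lies inside that range. With the class known, take 0.9 kcal/mol off a further step's electronic reaction energy to get the one with zero-point energy, with a margin of 0.4 kcal/mol, as far as that range reaches from the median; neither margin says how accurate a reaction energy is at this level: each measures the spread of the correction. Worked on this step, the rule by the count of molecules keeps -3.9 kcal/mol; computed: -5.1 kcal/mol; 1.2 kcal/mol apart, inside the count's margin of 1.8 kcal/mol. The class's rule on this step: -3.9 kcal/mol less 0.9 kcal/mol gives -4.8 kcal/mol, 0.3 kcal/mol from the computed -5.1 kcal/mol, inside the class's margin of 0.4 kcal/mol; the nearer estimate is the class's.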